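Read the step as drawn: `C/[CH:7]=[CH:1]/CCC/[CH:3]=[CH:4]/[C:9](F)=[CH2:6]>>C[C@@H:7]1[CH2:6][C:9](F)=[CH:4][C@@H:3]2CCC[C@H:1]21`. A fluorine sits on C9, an inner carbon of the four-carbon unit C3, C4, C9, C6. C6 is a methylene end, and C4 carries a hydrogen. On the other alkene, C7 bears a methyl group. C1 and C3 are joined by a tether of three methylene groups.

Which bonds must change? Two bonds form, C6-C7 and C3-C1. C6-C9 drops to a single bond, and so do C4-C3 and C7-C1. C9-C4 rises to a double bond, which leaves the fluorine on a carbon of that new double bond.

The step drawn here, read from left to right, is an intramolecular Diels-Alder reaction.

What does the product look like? It holds a six-membered ring fused to a five-membered ring.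

How do the two rings meet on the way there? They share C3-C1, and at the saddle point the ring fusion is trans.

How high is that saddle point? One saddle point can be quoted as several numbers, all correct, so the terms come ahead of the answer. What follows is electronic energy at ωB97M-V/def2-TZVP on geometries from B3LYP-D3(BJ)/def2-SVP in the gas phase, with each barrier counted from the reactant at its lowest located minimum, wherever nothing else is named. On those terms, the climb from the reactant comes out as a 31.6 kcal/mol barrier at ωB97M-V/def2-TZVP//B3LYP-D3(BJ)/def2-SVP in the gas phase, in electronic energy, above the reactant at its lowest located minimum.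

What becomes of this number when the structures stay fixed and only the energy evaluation changes? One set of structures, the saddle point and the minima on both sides as optimised at B3LYP-D3(BJ)/def2-SVP, gives a barrier in electronic energy above the reactant at its lowest located minimum in the gas phase of 27.2 kcal/mol at B3LYP-D3(BJ)/def2-SVP, 34.6 kcal/mol at B3LYP/6-31G(d), 33.1 kcal/mol at ωB97X-D/def2-TZVP and 31.6 kcal/mol at ωB97M-V/def2-TZVP.

How large is each step away from the level that supplied the structures? Two of the values above can be read in this way. In electronic energy in the gas phase, the change from B3LYP-D3(BJ)/def2-SVP to B3LYP/6-31G(d)//B3LYP-D3(BJ)/def2-SVP raises the barrier, counted from the reactant at its lowest located minimum, by 7.4 kcal/mol. Next, in electronic energy in the gas phase, the change from B3LYP-D3(BJ)/def2-SVP to ωB97X-D/def2-TZVP//B3LYP-D3(BJ)/def2-SVP raises the barrier, counted from the reactant at its lowest located minimum, by 5.9 kcal/mol.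

Where does the step lead?

The path has a reaction energy of -34.4 kcal/mol at B3LYP-D3(BJ)/def2-SVP in the gas phase, in electronic energy, between the minima at the two ends of the path.

The path also has a reaction energy of -38.4 kcal/mol at ωB97M-V/def2-TZVP//B3LYP-D3(BJ)/def2-SVP in the gas phase, in electronic energy, between the minima at the two ends of the path.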